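In `C[C:1]1=[CH:9][CH2:8][S:6](=O)(=O)[CH2:7][CH:2]=[C:5]1c1ncco1>>C/[C:1]([CH:9]=[CH2:8])=[C:5](\c1ncco1)[CH:2]=[CH2:7].O=[S:6]=O` the bonds that have to break are C8-S6 and C7-S6, and no bond has to be made between atoms that were apart in the reactant.

The step drawn here, read from left to right, is a cheletropic loss of sulfur dioxide from a 2,7-dihydrothiepine 1,1-dioxide to a hexa-1,3,5-triene whose middle double bond is cis along the chain. In the triene that forms, the chain runs cis through the middle double bond, so the two other groups on that bond, one of them a methyl group, stand cis to each other; whether the bond is labelled E or Z depends only on the priority ranks of its groups.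

The reactant is a seven-membered ring of six carbon atoms and one sulfur atom. S6 is bonded to the methylene carbons C7 and C8 and carries two oxygen atoms, each by a double bond. C8 is joined to C9, which is double-bonded to C1; C7 is joined to C2, which is double-bonded to C5. A single bond between C1 and C5 closes the ring. C1 bears a methyl group, and C5 bears an oxazole ring, attached through the carbon that lies between the oxazole nitrogen and oxygen. C9 and C2 each carry one hydrogen atom. Each of the two bonds that break joins sulfur to a carbon next to a ring double bond. As these bonds break, S6 leaves with its two oxygen atoms as sulfur dioxide, `O=S=O`, and the seven-membered ring opens. C8-C9 rises to a double bond, as does C2-C7, and C1-C5 rises to a double bond. C9-C1 drops to a single bond, as does C5-C2. In the open-chain triene `[CH2:8]=[CH:9]/[C:1](C)=[C:5](\[CH:2]=[CH2:7])c1ncco1`, C7 and C8 are terminal methylene carbons of two vinyl groups; C1 now bears one vinyl group beside its methyl group, and C5 bears the other beside its oxazole ring.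

Counted from the reactant at its lowest located minimum: electronic energies, gas phase, geometries from B3LYP-D3(BJ)/def2-SVP throughout. 22.7 kcal/mol at B3LYP-D3(BJ)/def2-SVP, 27.6 kcal/mol at B3LYP-D3(BJ)/def2-TZVP: this step's barrier moves by +4.9 kcal/mol between the two. That move has a median of +4.9 kcal/mol in its class (109 steps computed alike) and runs from +4.3 kcal/mol to +5.3 kcal/mol in eight of ten: this step lies inside that span. Add the class's median to a barrier at B3LYP-D3(BJ)/def2-SVP: in eight of ten or more of these steps the sum lay within 0.6 kcal/mol of the barrier at B3LYP-D3(BJ)/def2-TZVP; on a next step of the class allow for as much. Left as it stands, this step's 22.7 kcal/mol at B3LYP-D3(BJ)/def2-SVP lies 4.9 kcal/mol from its barrier at B3LYP-D3(BJ)/def2-TZVP; once the median is added the distance is 0.0 kcal/mol (the sum: 27.6 kcal/mol): within the allowance. The 109 steps counted include this step. B3LYP-D3(BJ)/def2-TZVP puts this step's barrier too low: on the same geometries ωB97M-V/def2-TZVP gives 40.0 kcal/mol.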